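`O=C(C(F)(F)F)[C:7]#[N+:4][S-:6].C1C[C:9](=[O:3])CCO1`

Which bonds have to be made and broken here, among C7-O3, S6-C9, C7-N4 and O3-C9? The reaction as drawn is `O=C(C(F)(F)F)[C:7]#[N+:4][S-:6].C1C[C:9](=[O:3])CCO1>>O=C(C(F)(F)F)[C:7]1=[N:4][S:6][C:9]2(CCOCC2)[O:3]1`.

The step drawn here, read from left to right, is a 1,3-dipolar cycloaddition of a nitrile sulfide to a carbonyl group.

What are the two molecules? The first is the nitrile sulfide. C7 is triply bonded to N4, which bears a formal positive charge, and N4 is singly bonded to S6, which bears a formal negative charge. On its other side C7 carries a trifluoroacetyl group, a ketone carbonyl whose carbon also bears the trifluoromethyl group. The second molecule is a cyclic ketone, a six-membered ring of five carbons and one oxygen. C9 is its carbonyl carbon, double-bonded to O3, with a methylene group on each side and the ring oxygen at the opposite position.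

Which atoms become joined? Two bonds form. C7-O3 joins the nitrile sulfide's carbon to the carbonyl oxygen, and S6-C9 joins its sulfur to the carbonyl carbon.

What has to give way? As drawn, no bond breaks outright. O3-C9 drops to a single bond, and C7-N4 is drawn as a double bond in the product. The formal charges on N4 and S6 are absent from the drawn product.

What is new in the product? It holds a five-membered ring of O3, C7, N4, S6 and C9. C9 now bears S6 and stays in the six-membered ring, so it is a spiro centre shared by the two rings. C7 now bears O3 and keeps the trifluoroacetyl group.

The geometries come from B3LYP-D3(BJ)/def2-SVP; the barriers, electronic energies in the gas phase, count from the separated molecules. This step's barrier reads 4.1 kcal/mol at B3LYP-D3(BJ)/def2-SVP and 8.4 kcal/mol at B3LYP-D3(BJ)/def2-TZVP, a move by +4.3 kcal/mol. Over 35 steps of the class, computed alike, that change has a median of +3.3 kcal/mol; its middle eight tenths run from +2.2 kcal/mol to +4.2 kcal/mol: this step lies over the upper end of that span. What to allow for on a next step of this class computed alike: 1.1 kcal/mol around the barrier at B3LYP-D3(BJ)/def2-SVP with the class's median added, as in eight of ten or more of these steps. For this step too the sum came within the allowance: 7.4 kcal/mol, 1.0 kcal/mol from its barrier at B3LYP-D3(BJ)/def2-TZVP; the allowance is the longer of the span's two sides, so a step beyond the span's nearer end can still lie within the allowance; with nothing added the two barriers lie 4.3 kcal/mol apart; this step is one of the 35 steps counted.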